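Note to self, start from the drawing: `C=CC[N:6]=[N+:1]=[N-:8].C[C:5](C1CCC1)=[CH2:3]>>C=CC[N:6]1[N:1]=[N:8][C@@:5](C)(C2CCC2)[CH2:3]1`. The azide `C=CC[N:6]=[N+:1]=[N-:8]` carries an allyl group on N6, N8 is its bare terminal nitrogen, and N1 links the two. The alkene `[CH2:3]=[C:5](C)C1CCC1` has a methylene end at C3, while C5 bears a methyl group and a cyclobutyl ring.

As drawn, from left to right, this step is a 1,3-dipolar cycloaddition of an azide to an alkene.

Reading on from the drawing: two bonds form, N6-C3 and N8-C5, and C3-C5 and N6-N1 each drop to a single bond. A ring of five atoms closes, made of N6, N1, N8, C5 and C3. C5 ends up bonded to N8, C3, the methyl group and the cyclobutyl ring, so it becomes a quaternary carbon.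

What would one expect for the barrier from this alone? The forecaster reasoned that the allyl group on N6 should do little to it. It reasoned that the methyl and cyclobutyl groups on C5 should make the alkene somewhat more nucleophilic, which should help the azide slightly. The forecaster expected a penalty at C5 from the quaternary carbon, and it judged that this penalty would offset the electronic gain. For the whole step, the forecaster reasoned that turning a carbon-carbon pi bond and the azide pi system into two new bonds should be strongly exothermic. It expected the new ring and the lost azide stabilisation to temper that.

How high is the saddle point, then? What follows is electronic energy at ωB97M-V/def2-TZVP on geometries from B3LYP-D3(BJ)/def2-SVP in the gas phase, with each barrier counted from the separated molecules, wherever nothing else is named. The calculation gives a barrier that comes to 21.5 kcal/mol above the separated molecules, in electronic energy at ωB97M-V/def2-TZVP//B3LYP-D3(BJ)/def2-SVP in the gas phase. The blind forecast of 25.0 kcal/mol for the barrier in electronic energy above the separated molecules at ωB97M-V/def2-TZVP//B3LYP-D3(BJ)/def2-SVP in the gas phase was 3.5 kcal/mol too high.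

Same structures, other levels next. Keeping the structures of the saddle point and of the minima on both sides as B3LYP-D3(BJ)/def2-SVP gave them, the barrier in electronic energy above the separated molecules in the gas phase is 14.3 kcal/mol at B3LYP-D3(BJ)/def2-SVP, 22.5 kcal/mol at B3LYP/6-31G(d), 14.3 kcal/mol at PBE0-D3(BJ)/def2-SVP, 20.5 kcal/mol at ωB97X-D/6-311+G(d,p) and 21.5 kcal/mol at ωB97M-V/def2-TZVP.

How far does each swap move the barrier from the level of the geometries? In electronic energy in the gas phase, the change from B3LYP-D3(BJ)/def2-SVP to B3LYP/6-31G(d)//B3LYP-D3(BJ)/def2-SVP raises the barrier, counted from the separated molecules, by 8.2 kcal/mol. Then, in electronic energy in the gas phase, the change from B3LYP-D3(BJ)/def2-SVP to ωB97X-D/6-311+G(d,p)//B3LYP-D3(BJ)/def2-SVP raises the barrier, counted from the separated molecules, by 6.2 kcal/mol. The remaining swap goes like this: in electronic energy in the gas phase, the change from B3LYP-D3(BJ)/def2-SVP to PBE0-D3(BJ)/def2-SVP//B3LYP-D3(BJ)/def2-SVP moves the barrier, counted from the separated molecules, by 0.0 kcal/mol: the two values count as about the same.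

One more kind of shift comes last. At B3LYP-D3(BJ)/def2-SVP, in electronic energy, a conductor-like polarizable continuum model of acetonitrile in place of the gas phase raises the barrier, counted from the separated molecules, by 1.3 kcal/mol. With the second model, at B3LYP-D3(BJ)/def2-SVP, in electronic energy, the SMD (solvation model based on density) continuum model of acetonitrile in place of the gas phase moves the barrier, counted from the separated molecules, by 0.2 kcal/mol: the two values count as about the same.

Two more shifts of that kind remain. At B3LYP-D3(BJ)/def2-SVP, in electronic energy, a conductor-like polarizable continuum model of toluene in place of the gas phase moves the barrier, counted from the separated molecules, by 0.8 kcal/mol: the two values count as about the same. With the second model again, at B3LYP-D3(BJ)/def2-SVP, in electronic energy, the SMD (solvation model based on density) continuum model of toluene in place of the gas phase moves the barrier, counted from the separated molecules, by 0.6 kcal/mol: the two values count as about the same.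

Where does the step lead? The path has a -24.5 kcal/mol reaction energy between the minima at the two ends of the path, in electronic energy at B3LYP-D3(BJ)/def2-SVP in the gas phase. It also has a -28.5 kcal/mol reaction energy between the minima at the two ends of the path, in electronic energy at ωB97M-V/def2-TZVP//B3LYP-D3(BJ)/def2-SVP in the gas phase. The two sides show a -33.5 kcal/mol reaction energy between the separate, relaxed molecules of the two sides, in electronic energy at ωB97M-V/def2-TZVP//B3LYP-D3(BJ)/def2-SVP in the gas phase. On this end point, the blind forecast of -30.0 kcal/mol for the reaction energy in electronic energy between the separate, relaxed molecules of the two sides at ωB97M-V/def2-TZVP//B3LYP-D3(BJ)/def2-SVP in the gas phase was 3.5 kcal/mol too high.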